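`C=C/[CH:2]=[CH:8]\[CH:6]=[CH:7]/[CH2:4]c1ncco1>>C=C[CH2:2]/[CH:8]=[CH:6]\[CH:7]=[CH:4]\c1ncco1`

`C=C/[CH:2]=[CH:8]\[CH:6]=[CH:7]/[CH2:4]c1ccoc1>>C=C[CH2:2]/[CH:8]=[CH:6]\[CH:7]=[CH:4]\c1ccoc1`

Each of the two reactions drawn here, read from left to right, is a [1,5]-sigmatropic hydrogen shift.

The single change between the two structures is the ring on C4: the oxazol-2-yl member carries an oxazole joined through the carbon between its oxygen and nitrogen, and the 3-furyl member carries a furan joined through a ring carbon one atom removed from its oxygen. Each ring has five members. Each reactant is an open-chain triene of seven carbons: a terminal vinyl group stands on C2, C2 is double-bonded to C8, C8 is singly bonded to C6, C6 is double-bonded to C7, and C7 is joined to the methylene carbon C4. In both members, H4-C4 breaks and H4-C2 forms. Along the chain between those two carbons, C4-C7 and C6-C8 rise to double bonds, and C7-C6 and C8-C2 drop to single bonds. The ring stands directly on C4, the atom that gives up H4, and none of its own atoms changes a bond as drawn. Each product keeps the terminal vinyl group, has C2 as its methylene carbon, and has a diene running from C8 to C4, with the ring on the C4 end.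

Each structure is the one optimised in the gas phase, with the solvent model added by a single-point calculation; either member's barrier starts from the reactant at its lowest located minimum; which barrier is the lower is said only for gaps over 1.0 kcal/mol; the numbers compared are electronic energies at B3LYP-D3(BJ)/def2-SVP.

For the oxazol-2-yl member the barrier in the gas phase is 35.3 kcal/mol, for the 3-furyl member it is 36.4 kcal/mol, a gap of 1.1 kcal/mol with the oxazol-2-yl member as the lower.

The barriers in a conductor-like polarizable continuum model of toluene are 35.7 kcal/mol for the oxazol-2-yl member and 36.9 kcal/mol for the 3-furyl member; the oxazol-2-yl member's is the lower by 1.2 kcal/mol.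

The oxazol-2-yl member's barrier moves by +0.4 kcal/mol from the gas phase to the conductor-like model of toluene, the 3-furyl member's by +0.5 kcal/mol; with its sign, as the 3-furyl member's barrier less the oxazol-2-yl member's, the gap reads +1.1 kcal/mol and then +1.2 kcal/mol: a move of 0.1 kcal/mol.

Over 243 counted pairs, made of 139 reactions of this class, the same change of medium moves a barrier by 0.3 kcal/mol in the median and a pair's gap by 0.1 kcal/mol, sizes without sign; eight of ten gaps move by 0.2 kcal/mol or less; taken over the 113 pairs whose gap is called in the gas phase: the same order in the conductor-like model of toluene in 109, the other order in none, too close to call in 4; this pair is one of those counted.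

Where a further pair of the class comes in, what the gap is in the gas phase serves as the estimate in the conductor-like model of toluene, and eight of ten stay within 0.2 kcal/mol of that; a single barrier is another matter: its median move, 0.3 kcal/mol, is at least twice the gap's, 0.1 kcal/mol; none of these numbers says how accurate the continuum model is.

This pair's gap moves by 0.1 kcal/mol, within the allowance of 0.2 kcal/mol; and the order stands: the lower barrier is the oxazol-2-yl member's in the gas phase and in the conductor-like model of toluene.

How often such an estimate holds was counted on some computed cases of the class; for further cases it may hold less often.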